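What path does the step `FC(F)(F)[C:4](=[O:3])[CH2:7][B:6]1OCCCO1>>FC(F)(F)[C:4]([O:3][B:6]1OCCCO1)=[CH2:7]` take, and how high is its barrier?

C4 carries the trifluoromethyl group and is double-bonded to O3, which has no other partner in the reactant. C7 is a methylene carbon that links C4 to B6. B6 belongs to a cyclic boronic ester and bears two ring oxygens. As drawn, from left to right, this step is a 1,3-shift of boron from carbon to oxygen in an alpha-boryl ketone. B6-O3 forms and B6-C7 breaks, while C4-O3 drops to a single bond and C7-C4 rises to a double bond.

The forecaster reasoned that the Lewis acidity of boron and the lone pairs on O3 would drive the shift. From the structures one would expect O3 to lean toward the empty orbital on B6 while B6-C7 would stay largely intact, so that B6-O3 would form before B6-C7 breaks. The forecaster reasoned that the two ring oxygens would blunt the acidity of B6 and that the trifluoromethyl group would make O3 a weaker donor, which should raise the barrier. The forecaster argued that this group should also stabilize developing enolate character at C7 and C4. The forecaster expected the product to lie below the reactant, with a strong boron-oxygen bond in place of a boron-carbon bond. The forecaster concluded that the transition state should lie near the middle of the path. The forecaster pictured a single concerted stage through one transition state and no intermediate.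

Now the path itself. By bond order is meant the Wiberg bond order in the IAO basis. Unless something else is named, barriers are counted from the minimum at the reactant end of the path and given in electronic energy, in the gas phase, at B3LYP-D3(BJ)/def2-SVP.

As for B6-O3 and B6-C7, in the calculation the point at 27% of the stretch of the path in which the bonds change has an electronic energy at B3LYP-D3(BJ)/def2-SVP in the gas phase of 25.2 kcal/mol above the minimum at the reactant end of the path, with 1.93 Å for B6-O3 (bond order 0.27), 1.66 Å for B6-C7 (0.81).

Where does the transition state lie? 46% of the stretch of the path in which the bonds change lies before the transition state.

How high is it? The calculation gives a 32.6 kcal/mol barrier above the minimum at the reactant end of the path, in electronic energy at ωB97M-V/def2-TZVP//B3LYP-D3(BJ)/def2-SVP in the gas phase, beside a 33.9 kcal/mol barrier above the minimum at the reactant end of the path, in electronic energy at B3LYP-D3(BJ)/def2-SVP in the gas phase. The blind forecast of 24.0 kcal/mol for the barrier in electronic energy above the minimum at the reactant end of the path at B3LYP-D3(BJ)/def2-SVP in the gas phase turned out 9.9 kcal/mol too low.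

Concerning its position, the blind forecast that the transition state would be central holds: the two forming and breaking bonds have made 49% of their change in bond order at the transition state, on average: by that measure (under 40% early, over 60% late) it is central; where it lies on the way, in per cent of the stretch, is another measure. The blind forecast that the path would run in one stage holds: the path has a single stage.

Do B6-O3 and B6-C7 change together or one after the other? B6-O3 is half changed at 43% of the stretch of the path in which the bonds change, and B6-C7 is half changed at 49% of that stretch. On the sequence, the blind forecast that B6-O3 would change before B6-C7 along the path has the numbers leaning for it: they put B6-O3 ahead, though not by enough on every measure for a firm call.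

Then, for B6-O3 and B6-C7, the point at 75% of the stretch of the path in which the bonds change has an electronic energy at B3LYP-D3(BJ)/def2-SVP in the gas phase of 12.0 kcal/mol above the minimum at the reactant end of the path, with 1.43 Å for B6-O3 (bond order 0.87), 2.31 Å for B6-C7 (0.08). From the point at 75% of that stretch the energy has 26.4 kcal/mol yet to fall to the minimum at the product end of the path. Overall the step has a reaction energy of -14.4 kcal/mol between the minima at the two ends of the path, in electronic energy at B3LYP-D3(BJ)/def2-SVP in the gas phase.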